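`CCCC[C@@H:1](CC)[C:5]([NH:2][c:6]1nc(-c2ccccn2)cc2ccccc21)=[O:3]`

Around the moving bond, C5 holds the carbonyl oxygen O3 and the branched carbon C1, while N2 holds H2 and the ring carbon C6. C1 is a stereocentre bearing a butyl chain, an ethyl chain and its own hydrogen. C6 belongs to an isoquinoline, and a pyridyl group sits on the other carbon bonded to the ring nitrogen.

`CCCC[C@@H:1](CC)[C:5]([NH:2][c:6]1nc(-c2ccccn2)cc2ccccc21)=[O:3]`

The step is a turn about the carbon-nitrogen bond in an N-aryl amide. The moving part is C5-N2, and H2 and C6 trade places: H2 is on the side of O3 in the starting form, C6 in the final form. The group joined through N2-C6 turns as well. Both geometries and energies were taken from OrbMol v2, which is a neural network potential.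

Working from the drawing alone, the forecaster read the start as the unusual arrangement of a secondary amide, with H2 on the side of O3 and the ring carbon C6 facing the branched alkyl group on C5. That contact, the forecaster reasoned, forced the isoquinoline out of the amide plane, and moving C6 to the side of O3 looked downhill. The gain seemed limited, though, since in the end form a hydrogen of the fused benzene ring pressed on the amide, and the ring nitrogen repelled O3 if the ring turned the other way. The barrier was traced to losing the donation of the lone pair on N2 into the carbonyl. That donation already looked weakened, as N2 also shared its lone pair with an electron-poor ring bearing a pyridyl group. At the transition state, N2 was pictured going pyramidal and keeping some link to the ring, and the strained start was taken to trim the barrier further. The axis was pictured stretching toward a single bond at the saddle point.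

Now the calculation. Counting starts at the starting form, in gas-phase electronic energy. The path passes through a saddle point 11.0 kcal/mol above the start. The path started from one starting conformer. For the barrier the forecast stood at 12.0 kcal/mol, 1.0 kcal/mol too high. And what about the far end of the path? The end lies 2.3 kcal/mol above the start, leaving 8.7 kcal/mol for the reverse step. On the end minus the start the forecaster said -3.0 kcal/mol, which is 5.3 kcal/mol too low.

On to the geometry, beginning with the axis itself. C5-N2 is 1.38 Å in the starting form, 1.46 Å at the top of the barrier and 1.38 Å in the final form. The guess for the axis at the saddle point, 1.43 Å, proved 0.03 Å too short. C5-O3 is 1.21 Å in the starting form, 1.20 Å at the top of the barrier and 1.21 Å in the final form. C5-C1 runs from 1.52 Å in the starting form to 1.51 Å at the top of the barrier and to 1.52 Å in the final form.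

How do the groups on N2 travel around the axis? The dihedral angle O3-C5-N2-H2 moves from about -20° in the starting form to 72° at the top of the barrier and to about 170° in the final form. At the top of the barrier the torsion O3-C5-N2-C6 comes to -66°; it is about -175° in the starting form and about -10° in the final form. At the top of the barrier both groups on N2 lean toward O3, one on each face of the carbonyl plane. What does N2 itself do along the way? The sum of the three bond angles at N2 moves from 356° through about 345° at the top of the barrier to 360°. Only one of the two paths over the top was calculated. A last line for these notes concerns the origin of the energies. The potential imitates ωB97M-V/def2-TZVPD.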